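In the reaction as drawn, `C[Si](C)(C)C/[C:3](=[N:7]\C)[O:5][C:1](C)=O>>C[Si](C)(C)C[C:3]([N:7](C)[C:1](C)=O)=[O:5]`, a trimethylsilylmethyl group sits on C3, a methyl group on N7 and another methyl group on C1. The step drawn here, read from left to right, is a Mumm rearrangement. The molecule on the left, `C/[N:7]=[C:3](\C[Si](C)(C)C)[O:5][C:1](C)=O`, is neutral and open-chain. Its silicon atom carries three methyl groups and the methylene carbon that links it to C3. C3 is doubly bonded to N7 and singly bonded to O5, and O5 is singly bonded to C1, the carbonyl carbon of an acetyl group. The molecule on the right, `C[C:1](=O)[N:7](C)[C:3](=[O:5])C[Si](C)(C)C`, is also neutral and open-chain. Its N7 is bonded to three carbons: its methyl carbon, C3 and C1. C3 and C1 are both carbonyl carbons there. C1 passes from O5 to N7: N7-C1 forms and O5-C1 breaks. In the same step C3-O5 rises to a double bond and C3-N7 drops to a single bond. Electronic energies in the gas phase are used throughout; both levels are run on one set of geometries, from B3LYP-D3(BJ)/def2-SVP; each reaction energy is taken between the reactant and the product, each at its lowest located minimum. From B3LYP/def2-SVP to B3LYP-D3(BJ)/def2-SVP this step's reaction energy goes from -17.6 kcal/mol to -18.8 kcal/mol: a shift of -1.2 kcal/mol. Over 147 counted steps of this class, the shift has a median of -2.5 kcal/mol, eight of ten from -3.3 kcal/mol to -1.1 kcal/mol; among those counted, this step lies inside that span. On a further step of the class, take 2.5 kcal/mol off its reaction energy at B3LYP/def2-SVP to estimate the one at B3LYP-D3(BJ)/def2-SVP, with a margin of 1.4 kcal/mol (how far that span reaches from its median); it is the shift's spread that the margin measures: how near either level comes to the true value is another matter. This step by the rule: -17.6 kcal/mol less 2.5 kcal/mol comes to -20.1 kcal/mol; the calculation at B3LYP-D3(BJ)/def2-SVP has -18.8 kcal/mol; the difference, 1.3 kcal/mol, is inside the margin.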